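As drawn in `O=[C:7](O[CH:2]=[CH2:6])[O:8]O>>O=[C:7]1O[CH:2]1[CH2:6][O:8]O`, a vinyl group made of C2 and C6 sits on an oxygen atom, that oxygen leads to the carbonyl carbon C7, and C7 also carries the peroxy oxygen O8. The bonds that change in this step: a carbon-carbon bond forms, a carbon-oxygen bond forms, a carbon-oxygen bond breaks and a carbon-carbon double bond becomes a single bond; the members of its class, steps that start from one molecule, drawn from a public data set and recomputed here, share this pattern. Of a structure only the changing bonds, and which of them have an atom in common, decide on membership; 10 non-hydrogen atoms is the largest member's size. The reactant is one open-chain molecule, an ester of a peroxycarbonic acid with the vinyl group on its ester oxygen. C2 bears one hydrogen and the ester oxygen, and C6 is a methylene end bearing two hydrogens. O8 is bonded to a further oxygen, which ends in a hydrogen. C7-O8 breaks, and the peroxy unit is taken up at the other end of the vinyl group, where C6-O8 forms. C2-C7 forms, and C2-C6 drops to a single bond. At the saddle point the reacting atoms C2, C6, O8 and C7 make up a ring of four atoms. The product holds a new three-membered lactone ring of C2, C7 and the ester oxygen. C2 now bears a side chain, C6, a methylene group that carries the hydroperoxy group through O8. Counted from the minimum at the reactant end of the path: electronic energies, gas phase, geometries from B3LYP-D3(BJ)/def2-SVP throughout. The barrier of this step: 80.4 kcal/mol at M06-2X/def2-TZVP; 77.5 kcal/mol at ωB97M-V/def2-TZVP; the move, -2.9 kcal/mol. That move has a median of -2.7 kcal/mol in its class (125 steps computed alike) and runs from -3.8 kcal/mol to -1.8 kcal/mol in eight of ten: this step lies inside that span. The barrier at ωB97M-V/def2-TZVP of a next step computed alike is estimated by its barrier at M06-2X/def2-TZVP with the class's median added, give or take 1.1 kcal/mol: it held in eight of ten or more of these steps. Taken as it is, this step's barrier at M06-2X/def2-TZVP misses the one at ωB97M-V/def2-TZVP by 2.9 kcal/mol; with the median added the sum reads 77.7 kcal/mol and misses by 0.2 kcal/mol: within the allowance. This step is one of the 125 steps counted.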